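The bonds that have to be made and broken stand in `COC(=O)C[C@:1]12O[C@H:3]([CH:9]=[CH:6]1)[C:4](C(F)(F)F)=[C:5]2C(F)(F)F>>COC(=O)C[c:1]1o[cH:3][cH:9][cH:6]1.FC(F)(F)[C:4]#[C:5]C(F)(F)F`: C1-C5 and C3-C4 break, and no new bond forms between atoms that were apart.

As drawn, from left to right, this step is a retro-Diels-Alder loss of an alkyne from a 7-oxanorbornadiene to a furan.

What is the reactant? It is a bicycle with two bridgehead carbons, C1 and C3, joined by three bridges. One bridge is a single oxygen atom, bonded to both bridgeheads. The second runs from C1 through C6 and C9 to C3 and holds a double bond between C6 and C9. The third runs from C1 through C5 and C4 to C3 and holds a double bond between C4 and C5. Each carbon bridge closes a five-membered ring with the oxygen, and the two carbon bridges share a six-membered ring.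

What sits at the reacting atoms? C1 bears a methylene group that carries a methyl ester, and it has no hydrogen. C3, C6 and C9 bear one hydrogen each. C4 and C5 each bear a trifluoromethyl group.

Which other bonds change along with the two that break? Four bonds change their order. C1-C6 rises to a double bond, and C9-C3 rises to a double bond. C6-C9 drops to a single bond. C4-C5 rises to a triple bond.

What stands at the end of the step? Two separate molecules stand there, `COC(=O)C[c:1]1[cH:6][cH:9][cH:3]o1` and `FC(F)(F)C#CC(F)(F)F`. The five-membered ring of the oxygen, C1, C6, C9 and C3 is now a furan, with the ester side chain on C1 and a hydrogen on each of the other three carbons. The second molecule is an alkyne with a trifluoromethyl group at each end.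

Both barriers count from the reactant at its lowest located minimum, at B3LYP-D3(BJ)/def2-SVP, with geometries and harmonic frequencies of that level, as an ideal gas at 298.15 K and 1 atm; in this class one molecule passes through the saddle point. From electronic to Gibbs free energy a barrier adds three changes: zero-point energy, thermal enthalpy, and entropy times minus the temperature. A correction of -3.4 kcal/mol leads from 32.5 kcal/mol in electronic energy to 29.1 kcal/mol in free energy. The entropy term alone comes to -1.8 kcal/mol: a single molecule keeps its translation and nearly all its rotation on the way to the saddle point. 196 reactions of the class are counted: their median correction is -3.8 kcal/mol, and four of five run from -4.4 kcal/mol to -3.0 kcal/mol; here it lies inside that range. Taking 3.8 kcal/mol off the electronic barrier of each of these reactions gave the one in free energy to within 0.8 kcal/mol in at least four cases in five: the margin to keep. For this reaction the median correction gives 28.7 kcal/mol, the computed barrier 29.1 kcal/mol: a gap of 0.4 kcal/mol, inside the margin.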